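`CC(=O)/[CH:5]=[N+:2](/C)[O-:8].CS[C:4]#[CH:3]>>CS[C:4]1=[CH:3][O:8][N:2](C)[C@@H:5]1C(C)=O`

`CC(=O)/[CH:5]=[N+:2](/C)[O-:8].CO[C:4]#[CH:3]>>CO[C:4]1=[CH:3][O:8][N:2](C)[C@@H:5]1C(C)=O`

Read from left to right, both reactions drawn here are of one class: each is a 1,3-dipolar cycloaddition of a nitrone to an alkyne.

A single group separates the two structures: the group on C4 of the alkyne, a methylthio group in the methylthio member and a methoxy group in the methoxy member. The nitrone is the same molecule in both. Its C5 bears a hydrogen and an acetyl group and is double-bonded to N2; N2 carries a methyl group and a formal positive charge, and it is bonded to O8, which carries a formal negative charge. Each alkyne has a triple bond between C4 and C3, with a hydrogen on C3. In both members two new bonds form, C5-C4 and O8-C3, and no bond breaks as drawn. C5-N2 drops to a single bond, and C4-C3 is a double bond in the product. The changed group is bonded directly to C4, an atom that gains a bond, and it stays on that atom. Each product is a neutral ring of five atoms, C5, C4, C3, O8 and N2, with the acetyl group on C5, now a stereocentre, and the methyl group on N2.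

The kind of energy and the level stay the same throughout: electronic energy, at B3LYP-D3(BJ)/def2-SVP; the zero of both barriers is the separated molecules; no lower barrier is named where the two lie within 1.0 kcal/mol; the geometries come from the gas phase for both media.

In the gas phase, the methylthio member has a barrier of 6.9 kcal/mol and the methoxy member one of 9.9 kcal/mol; the gap is 3.0 kcal/mol, and the lower barrier is the methylthio member's.

The methylthio member comes to a barrier of 10.2 kcal/mol in a conductor-like polarizable continuum model of acetonitrile, the methoxy member to one of 13.4 kcal/mol; the gap is 3.2 kcal/mol, and the lower barrier is the methylthio member's.

Set against the gas phase, the conductor-like model of acetonitrile moves the methylthio member's barrier by +3.3 kcal/mol and the methoxy member's by +3.5 kcal/mol; the methoxy member's barrier less the methylthio member's makes a gap of +3.0 kcal/mol before the change and of +3.2 kcal/mol after, a move of 0.2 kcal/mol.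

Among 334 counted pairs that 339 reactions of the class form, barriers move by 4.0 kcal/mol in the median, gaps by 0.4 kcal/mol, each taken without its sign; in eight of ten pairs the gap moves by 0.8 kcal/mol at most; 224 of the pairs have a gap that is called in the gas phase: in the conductor-like model of acetonitrile the order is kept in 197 of these, turned round in 1 and too close to call in 26; this pair is among those counted.

Turning to a further pair of the class, carry the gap over from the gas phase to the conductor-like model of acetonitrile unchanged and allow 0.8 kcal/mol, which covers eight cases of ten; against a gap's 0.4 kcal/mol, a barrier's own median move is 4.0 kcal/mol: twice as much or more; none of these numbers says how accurate the continuum model is.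

This pair's gap moves by 0.2 kcal/mol, within the allowance of 0.8 kcal/mol; the pair's order holds: the methylthio member has the lower barrier in the gas phase and in the conductor-like model of acetonitrile.

How often such an estimate holds was counted on some computed cases of the class; for further cases it may hold less often.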